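`COC(=O)[N-:6]/[N+:8](C)=[N:4]/C.C[CH:3]=[CH2:7]>>COC(=O)[N:6]1[N:8](C)[N:4](C)[CH2:7][C@@H:3]1C`

`C/[N:4]=[N+:8](\C)[N-:6]C(=O)C(F)(F)F.C[CH:3]=[CH2:7]>>C[N:4]1[N:8](C)[N:6](C(=O)C(F)(F)F)[C@@H:3](C)[CH2:7]1`

As drawn, from left to right, either reaction is a 1,3-dipolar cycloaddition of an azimine to an alkene.

What stays the same in both reactions is the alkene, propene: C3 carries the methyl group, C7 is the methylene end, and the two share the double bond. The azimine core stays the same too. It is a chain of three nitrogens with N8 in the middle, bearing a methyl group and the formal positive charge. N4 at one end bears a methyl group and is double-bonded to N8, and N6 at the other end bears the formal negative charge. Two bonds form, N4-C7 and N6-C3. N4-N8 drops to a single bond, and C7-C3 drops to a single bond. The one group that is changed sits on N6, an atom that gains a bond. The first reaction drawn is the methoxycarbonyl member and the second is the trifluoroacetyl member. Both groups are joined to N6 through a carbonyl carbon, which carries a methoxy group in the methoxycarbonyl member and a trifluoromethyl group in the trifluoroacetyl member. Each product is a saturated five-membered ring of three nitrogens and two carbons. The changed group stays on N6, with methyl groups on N4, N8 and C3.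

The barriers are told at B3LYP-D3(BJ)/def2-SVP, in the gas phase, all of them; gaps of 1.0 kcal/mol or less are left uncalled; for either member a barrier is the height above the separated molecules; no structure is optimised anew for the other kind of energy: geometries and harmonic frequencies are those of B3LYP-D3(BJ)/def2-SVP; 298.15 K and 1 atm, ideal gas, are the conditions of the free energies; the free energy, unlike the electronic energy, counts that two separate molecules give up free motion to reach one saddle point.

In electronic energy the barrier is 4.2 kcal/mol for the methoxycarbonyl member and 4.5 kcal/mol for the trifluoroacetyl member; with 0.3 kcal/mol between the two, the barriers are too close to call.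

The methoxycarbonyl member comes to a barrier of 19.1 kcal/mol in free energy, the trifluoroacetyl member to one of 20.3 kcal/mol; between the two lies a gap of 1.2 kcal/mol, the methoxycarbonyl member being the lower.

The barriers move by +14.9 kcal/mol for the methoxycarbonyl member and by +15.8 kcal/mol for the trifluoroacetyl member between electronic energy and free energy; with its sign, as the trifluoroacetyl member's barrier less the methoxycarbonyl member's, the gap reads +0.3 kcal/mol and then +1.2 kcal/mol: a move of 0.9 kcal/mol.

Over 189 counted pairs, made of 162 reactions of this class, a single barrier moves by a median of 15.6 kcal/mol, the gap of a pair by a median of 0.5 kcal/mol, signs left aside; eight of ten gaps keep within 1.0 kcal/mol; among the 117 pairs with a called gap in electronic energy the order is the same in free energy for 98, the other way round for none and too close to call for 19; this pair is one of those counted.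

Where a further pair of the class comes in, what the gap is in electronic energy serves as the estimate in free energy, and 1.0 kcal/mol is what eight of ten keep within; a single barrier is another matter: its median move, 15.6 kcal/mol, is at least twice the gap's, 0.5 kcal/mol; none of these numbers says how accurate the harmonic treatment is.

Here the gap moves by 0.9 kcal/mol and so lies within the 1.0 kcal/mol that eight of ten keep; in electronic energy the two are too close to call; in free energy the methoxycarbonyl member has the lower barrier.

How often such an estimate holds was counted on some computed cases of the class; for further cases it may hold less often.

The electronic barriers are better taken from ωB97M-V/def2-TZVP, which on the same geometries gives 11.2 kcal/mol for the methoxycarbonyl member and 12.6 kcal/mol for the trifluoroacetyl member. By those values the methoxycarbonyl member has the lower barrier.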